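On seeing `CCC(=O)/[CH:5]=[CH:2]/[O:8][CH2:4][CH:7]=[CH2:3]`, the forecaster thought of a six-atom shift in an allyl vinyl ether that would run in one go. The drawn structures fix the bookkeeping. C5-C3 forms between the vinyl end and the outer allyl carbon. O8-C4 breaks at the allylic methylene. C2-O8 rises to a double bond and becomes the aldehyde of the product. C4-C7 rises to a double bond and becomes the new terminal alkene. C5-C2 drops to a single bond, and C7-C3 drops to a single bond. What comes out is `CCC(=O)[C@@H:5]([CH2:3][CH:7]=[CH2:4])[CH:2]=[O:8]`, with C5 as a new stereocentre carrying the allyl group, the aldehyde and the propanoyl group.

The forecaster reasoned that the substituent that matters is the propanoyl group on C5, the carbon that makes the new bond. It reasoned that the oxygen-bearing fragment would take on enolate-like negative character at the transition state, while the allyl fragment would take on cation-like character. The acyl group was expected to steady the negative end, which should take something off the barrier. The forecaster thought the same group would also stretch both partial bonds. Against this it reasoned that the boat arrangement of the six reacting atoms would cost energy through eclipsing, and that the propanoyl group would come up against the allyl fragment. The forecaster concluded that the barrier should lie above that of an unsubstituted chair case. For the geometry the forecaster expected the breaking carbon-oxygen bond to be stretched, and it expected the forming carbon-carbon bond to be the longer of the two. It reasoned that a boat would not press the forming bond together. The forecaster judged that making and breaking would each stand about midway, so that the transition state should be central.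

Now to the computed structure, a boat-shaped ring of six reacting atoms with the acyl group s-cis. I start with the bond being made. The saddle point has C5-C3 at 2.41 Å at the transition state, on its way to C5-C3 at 1.52 Å at the product end of the path. For this distance, the blind forecast of 2.25 Å for C5-C3 at the transition state came out 0.16 Å too short. The ether bond comes next. It starts with O8-C4 at 1.43 Å at the reactant end of the path and the optimised saddle point shows O8-C4 at 2.01 Å at the transition state. The forecast of 2.00 Å for O8-C4 came out 0.01 Å too short, which counts as a hit. The motion across the top is marked by a single imaginary frequency of 393i cm-1, and of the stretching of the two forming and breaking bonds in the imaginary mode, O8-C4 makes up 58%.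

How far has each bond come? A word on definitions: bond orders are Wiberg bond orders in the IAO basis and charges are IAO charges, at B3LYP-D3(BJ)/def2-SVP. The two partial bonds carry a bond order of 0.28 for C5-C3 at the transition state and a bond order of 0.36 for O8-C4. The four bonds around them show a bond order of 1.49 for C2-O8, a bond order of 1.42 for C4-C7 and a bond order of 1.39 for C5-C2, and the ring is completed by a bond order of 1.53 for C7-C3. Put as progress, C5-C3 has covered 28% of the way to its product bond order, whereas O8-C4 has covered 62% of the way to its product bond order. Against the guess that each would stand about midway, making falls short of that mark and breaking lies beyond it. In the calculation on average the two forming and breaking bonds stand at 45% of their change in bond order. As to where the saddle point lies on the path, the blind forecast that the transition state would be central holds: the transition state is central.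

The charges can be followed atom by atom. The oxygen goes from O8 with a charge of -0.30 e at the reactant end of the path to O8 with a charge of -0.40 e at the transition state. The carbon it leaves goes from C4 with a charge of -0.05 e at the reactant end of the path to C4 with a charge of -0.11 e at the transition state. At the bond-forming end, the acyl-bearing carbon goes from C5 with a charge of -0.31 e at the reactant end of the path to C5 with a charge of -0.25 e at the transition state.

What remains is the energy, and the convention comes with it: what follows is electronic energy at PBE0-D3(BJ)/def2-TZVP on geometries from B3LYP-D3(BJ)/def2-SVP in the gas phase wherever nothing else is named, with each barrier counted from the minimum at the reactant end of the path. Across the whole step the calculation gives a reaction energy of -11.9 kcal/mol in electronic energy between the minima at the two ends of the path at PBE0-D3(BJ)/def2-TZVP//B3LYP-D3(BJ)/def2-SVP in the gas phase. The surroundings were also varied. For the polar medium, going from the gas phase to the SMD (solvation model based on density) continuum model of acetonitrile at B3LYP-D3(BJ)/def2-SVP, in electronic energy, lowers the barrier, counted from the reactant at its lowest located minimum, by 1.4 kcal/mol. For the other one, going from the gas phase to the SMD (solvation model based on density) continuum model of toluene at B3LYP-D3(BJ)/def2-SVP, in electronic energy, moves the barrier, counted from the reactant at its lowest located minimum, by 0.8 kcal/mol, which counts as about the same. The choice of method has its own spread. One functional returns a barrier of 31.9 kcal/mol in electronic energy above the minimum at the reactant end of the path at B3LYP-D3(BJ)/def2-SVP in the gas phase. Another returns a barrier of 36.6 kcal/mol in electronic energy above the minimum at the reactant end of the path at ωB97X-D/6-311+G(d,p)//B3LYP-D3(BJ)/def2-SVP in the gas phase. The climb to the boat saddle point comes out as a barrier of 33.8 kcal/mol in electronic energy above the minimum at the reactant end of the path at PBE0-D3(BJ)/def2-TZVP//B3LYP-D3(BJ)/def2-SVP in the gas phase. Against that figure, the blind forecast of 31.5 kcal/mol for the barrier in electronic energy above the minimum at the reactant end of the path at PBE0-D3(BJ)/def2-TZVP//B3LYP-D3(BJ)/def2-SVP in the gas phase came out 2.3 kcal/mol too low.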